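`C[C:9](C)(C=O)[c:8]1[n:6][o:2][c:5](=O)[o:3]1`

Two methyl groups and an aldehyde group sit on C9, and C9 is bonded to the ring carbon C8: `C[C:9](C)(C=O)[c:8]1[n:6][o:2][c:5](=O)[o:3]1>>C[C:9](C)(C=O)[N:6]=[C:8]=[O:3].O=[C:5]=[O:2]`. The step drawn here, read from left to right, is a loss of carbon dioxide from a dioxazolone to an isocyanate (the Lossen type). The reactant `C[C:9](C)(C=O)[c:8]1[n:6][o:2][c:5](=O)[o:3]1` holds a five-membered ring of two carbons, two oxygens and one nitrogen. In that ring C8 is bonded to N6 and O3, N6 to O2, and both O2 and O3 to C5, which also carries a carbonyl oxygen outside the ring. None of the reacting atoms bears a hydrogen. Two molecules stand on the product side. One is the isocyanate `C[C:9](C)(C=O)[N:6]=[C:8]=[O:3]`, an open chain in which C9 is followed by N6, then C8, then O3. The other is carbon dioxide `O=[C:5]=[O:2]`, built from C5, O2 and the carbonyl oxygen of the ring. C9-N6 is the new bond, and C9 passes from C8 to N6. C9-C8 breaks. The ring opens at two further places: N6-O2 breaks, and C5-O3 breaks. C8-O3 rises to a double bond, and O2-C5 rises to a double bond. The comparison is of electronic energies in the gas phase; by reaction energy is meant the difference between the separate, relaxed molecules of the two sides; the two levels differ in how the energy is computed, not in the structures: the geometries are those of B3LYP-D3(BJ)/def2-SVP. At B3LYP-D3(BJ)/def2-SVP this step's reaction energy is -43.9 kcal/mol; at ωB97M-V/def2-TZVP it is -41.1 kcal/mol, a shift of +2.8 kcal/mol. For this class (256 counted steps), the same change of level shifts the reaction energy by +3.1 kcal/mol in the median, by +2.8 kcal/mol to +3.5 kcal/mol in eight of ten; this step is among those counted and lies at the lower end of that span. For a further step in this class, add 3.1 kcal/mol to the value at B3LYP-D3(BJ)/def2-SVP, and the result estimates that step's reaction energy at ωB97M-V/def2-TZVP, with a margin of 0.4 kcal/mol (how far that span reaches from its median); the margin tells how well the one level can stand in for the other in this class, not how accurate either is. Applied to this step, the rule turns -43.9 kcal/mol into -40.8 kcal/mol (plus 3.1 kcal/mol); at ωB97M-V/def2-TZVP the calculation gives -41.1 kcal/mol, 0.3 kcal/mol away, inside the margin.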